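What do the drawn structures say before any number is trusted? In `O/[C:4](=[CH:7]/[CH:8]=[O:1])[NH2:5]`, C4 bears a hydroxyl group and the amino nitrogen N5, and it is joined by a double bond to C7. C7 carries one hydrogen and is linked to C8, the carbon of an aldehyde group whose oxygen is O1. The partner is `[H][H]`, two hydrogen atoms and nothing else. The product is `O[CH:4](/[CH:7]=[CH:8]\[OH:1])[NH2:5]`.

Which bonds must change to get there? Ha-Hb breaks. C4-Hb forms at the carbon that holds the hydroxyl and amino groups, and O1-Ha forms at the aldehyde oxygen. In the chain between these two ends, C8-O1 drops to a single bond, C8-C7 rises to a double bond, and C4-C7 drops to a single bond. At the saddle point the reacting atoms form a ring of six atoms: O1, C8, C7, C4, Hb and Ha.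

A sceptic then has to ask what a barrier for this step refers to. Which kind of energy, which medium, which zero, and which level gave the geometries? The convention has to be fixed here: what follows is electronic energy at B3LYP-D3(BJ)/def2-SVP in the gas phase wherever nothing else is named, with each barrier counted from the separated molecules. The saddle point and the minima on both sides were optimised at that level, and every other level enters as a single point on those structures.

How far does the barrier move when the level is exchanged, and in which direction? Take the levels by their names, starting with the one that keeps the basis set of the optimisation. For that level, in electronic energy in the gas phase, the change from B3LYP-D3(BJ)/def2-SVP to B3LYP/def2-SVP//B3LYP-D3(BJ)/def2-SVP raises the barrier, counted from the separated molecules, by 2.8 kcal/mol. What happens on going to another level altogether? There, in electronic energy in the gas phase, the change from B3LYP-D3(BJ)/def2-SVP to M06-2X/def2-TZVP//B3LYP-D3(BJ)/def2-SVP raises the barrier, counted from the separated molecules, by 3.3 kcal/mol. And for the last level of the set, in electronic energy in the gas phase, the change from B3LYP-D3(BJ)/def2-SVP to ωB97M-V/def2-TZVP//B3LYP-D3(BJ)/def2-SVP raises the barrier, counted from the separated molecules, by 2.4 kcal/mol.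

With the shifts known, what are the heights themselves? In the calculation, the barrier in electronic energy above the separated molecules in the gas phase, always with the saddle point and the minima on both sides as optimised at B3LYP-D3(BJ)/def2-SVP, comes to 40.3 kcal/mol at B3LYP-D3(BJ)/def2-SVP, 43.1 kcal/mol at B3LYP/def2-SVP, 43.6 kcal/mol at M06-2X/def2-TZVP and 42.7 kcal/mol at ωB97M-V/def2-TZVP.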